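`CC[N+:8](=[CH2:1])[O-:4].COC[C:7](C)=[S:5]`

The single change between the two reactions is the group on N8 of the dipole: ethyl in `C=[N+]([O-])CC`, cyclopropyl in `C=[N+]([O-])C1CC1`. Everything else is held fixed, and the partner in both is `COCC(C)=S`. For the ethyl member the reaction as drawn is `CC[N+:8](=[CH2:1])[O-:4].COC[C:7](C)=[S:5]>>CC[N:8]1[CH2:1][S:5][C@:7](C)(COC)[O:4]1`. Two bonds form, C1-S5 and O4-C7, and the product `CC[N:8]1[CH2:1][S:5][C@:7](C)(COC)[O:4]1` carries a ring of five atoms: N8, C1, S5, C7 and O4. In the same step C1-N8 drops to a single bond and S5-C7 drops to a single bond.

The varied group stands on N8, an atom that takes on no new bond of its own. N8 is bonded to C1 and to O4, and each of these two atoms does take one. What does exchanging ethyl for cyclopropyl do to the barrier? Which of the two new bonds differs between the members at the transition state, and in what direction? Where does each reaction end?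

Here the level is ωB97M-V/def2-TZVP//B3LYP-D3(BJ)/def2-SVP in the gas phase, energies are told in electronic energy and a barrier is measured from the separated molecules, save where something else is named. In the calculation, going from the cyclopropyl member to the ethyl member lowers the barrier in electronic energy above the separated molecules at ωB97M-V/def2-TZVP//B3LYP-D3(BJ)/def2-SVP in the gas phase by 1.8 kcal/mol, from -0.6 kcal/mol to -2.4 kcal/mol.

Now to the transition state of each member. The charges are IAO charges and the bond orders are of Wiberg's kind, in the IAO basis, at B3LYP-D3(BJ)/def2-SVP. The bond to ask about at this point is O4-C7, which joins the oxygen of the dipole to the thiocarbonyl carbon of the partner. O4-C7 at the transition state of the ethyl member, 2.08 Å, is longer than that bond at the transition state of the cyclopropyl member, 2.03 Å. The other new bond, C1-S5, joins the methylene end of the dipole to the sulfur. The optimised structures have lengths of 2.57 Å for C1-S5 and 2.08 Å for O4-C7 at the transition state of the ethyl member, beside lengths of 2.58 Å for C1-S5 and 2.03 Å for O4-C7 at the transition state of the cyclopropyl member. Set next to each other, the two members are about the same in the C1-S5 distance, the charge on C1, the charge on O4, the charge on S5 and the charge on C7, all at the transition state. On the position along the path, the transition state is early in both members.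

Where the step ends is the remaining question. Each product holds its group on N8 of the new ring. The reaction energy in electronic energy between the separate, relaxed molecules of the two sides at ωB97M-V/def2-TZVP//B3LYP-D3(BJ)/def2-SVP in the gas phase for the ethyl member, -32.1 kcal/mol, is higher than that for the cyclopropyl member, -33.7 kcal/mol. One comparison of the two barriers remains, and in it the barrier in electronic energy above the separated molecules at B3LYP-D3(BJ)/def2-SVP in the gas phase for the cyclopropyl member, -5.7 kcal/mol, is higher than that for the ethyl member, -7.2 kcal/mol.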